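`CC(C)C[C@@H:2]([CH:6]=[CH2:9])[N+:5](C)(C)[O-:4]`

C2 carries three groups besides its hydrogen: an isobutyl chain, a vinyl group made up of C6 and C9, and the nitrogen N5. N5 bears two methyl groups and the oxygen O4, with a formal positive charge on N5 and a formal negative charge on O4. On the way to `CC(C)C/[CH:2]=[CH:6]\[CH2:9][O:4][N:5](C)C`, the C9-O4 bond forms and C2-N5 breaks, while C6-C2 rises to a double bond and C9-C6 drops to a single bond. The product carries no formal charges, and the stereocentre at C2 disappears.

The forecaster reasoned that attachment to the positively charged nitrogen should already weaken the C2-N5 bond. It thought the negatively charged O4 a good nucleophile for the terminal alkene carbon C9. The forecaster expected a barrier below that of a pericyclic shift breaking a strong carbon-carbon bond. The forecaster argued that a weak dative nitrogen-oxygen bond and the bond to a cationic nitrogen would be traded for a strong carbon-oxygen bond and a neutral nitrogen-oxygen bond. It reasoned that the charge separation would vanish and that the alkene would become more substituted. The forecaster concluded that the step should run downhill.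

To put numbers on this, energies are given in electronic energy at ωB97M-V/def2-TZVP//B3LYP-D3(BJ)/def2-SVP in the gas phase, unless something else is named, and a barrier is counted from the reactant at its lowest located minimum. For this saddle point the calculation finds a barrier in electronic energy above the reactant at its lowest located minimum at ωB97M-V/def2-TZVP//B3LYP-D3(BJ)/def2-SVP in the gas phase that comes to 24.5 kcal/mol. The blind forecast of 22.0 kcal/mol for the barrier in electronic energy above the reactant at its lowest located minimum at ωB97M-V/def2-TZVP//B3LYP-D3(BJ)/def2-SVP in the gas phase came out 2.5 kcal/mol too low.

Zero-point energy is the vibrational energy that a molecule retains even in its lowest vibrational state. The zero-point term leaves a barrier in electronic energy with zero-point energy above the reactant at its lowest located minimum at ωB97M-V/def2-TZVP//B3LYP-D3(BJ)/def2-SVP in the gas phase that comes to 23.3 kcal/mol. Passing to enthalpy, the calculation has a barrier in enthalpy above the reactant at its lowest located minimum at ωB97M-V/def2-TZVP//B3LYP-D3(BJ)/def2-SVP in the gas phase that comes to 23.0 kcal/mol. Free energy brings a barrier in free energy (harmonic, 1 atm) above the reactant at its lowest located minimum at ωB97M-V/def2-TZVP//B3LYP-D3(BJ)/def2-SVP in the gas phase that comes to 23.9 kcal/mol. The treatment of the low modes yields a barrier in free energy (low modes after Grimme, 1 atm) above the reactant at its lowest located minimum at ωB97M-V/def2-TZVP//B3LYP-D3(BJ)/def2-SVP in the gas phase that comes to 23.6 kcal/mol. With the other standard state come a barrier in free energy (harmonic, 1 M) above the reactant at its lowest located minimum at ωB97M-V/def2-TZVP//B3LYP-D3(BJ)/def2-SVP in the gas phase that comes to 23.9 kcal/mol and a barrier in free energy (low modes after Grimme, 1 M) above the reactant at its lowest located minimum at ωB97M-V/def2-TZVP//B3LYP-D3(BJ)/def2-SVP in the gas phase that comes to 23.6 kcal/mol.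

A second starting point lies on the path itself, which brings a barrier in electronic energy above the minimum at the reactant end of the path at ωB97M-V/def2-TZVP//B3LYP-D3(BJ)/def2-SVP in the gas phase that comes to 21.8 kcal/mol.

Going from `C=C[C@H](CC(C)C)[N+](C)(C)[O-]` to `CC(C)C/C=C\CON(C)C`, the calculation has a reaction energy in electronic energy between the separate, relaxed molecules of the two sides at ωB97M-V/def2-TZVP//B3LYP-D3(BJ)/def2-SVP in the gas phase that comes to -12.2 kcal/mol. The blind forecast of -30.0 kcal/mol for the reaction energy in electronic energy between the separate, relaxed molecules of the two sides at ωB97M-V/def2-TZVP//B3LYP-D3(BJ)/def2-SVP in the gas phase came out 17.8 kcal/mol too low.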